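The bonds to be made and broken can be read off `O=C(C(F)(F)F)[CH:3]=[CH2:10].O=[N+]([O-])c1ccc([C:6](=[O:5])[O:9][OH:7])cc1>>O=C(C(F)(F)F)[C@H:3]1[CH2:10][O:7]1.O=[N+]([O-])c1ccc([C:6]([OH:5])=[O:9])cc1`: C10-O7, C3-O7 and H7-O5 form, while O7-H7 and O7-O9 break. C10-C3 drops to a single bond. On the acid side, O9-C6 rises to a double bond and C6-O5 drops to a single bond.

What do the two molecules become? The oxygen O7 ends up bonded to both C3 and C10, and H7 ends up on O5. One product, `O=C([C@H]1CO1)C(F)(F)F`, holds a three-membered ring of two carbons and one oxygen, and the other, `O=C(O)c1ccc([N+](=O)[O-])cc1`, is the carboxylic acid.

The step drawn here, read from left to right, is an epoxidation of an alkene by a peracid (the Prilezhaev reaction).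

Where do the structures of this step come from? The saddle point and the minima on both sides were optimised at B3LYP-D3(BJ)/def2-SVP in gas phase, and each further level named below is a single point on those structures. The transition state is s-cis: the non-reacting carbonyl group on C3 has its oxygen on the same side of its bond to C3 as the double bond C10-C3.

Two questions are open. How high is the barrier at the level of the optimisation, and what number does each other level give for the same saddle point?

For what follows, read every energy as electronic energy at B3LYP-D3(BJ)/def2-SVP in the gas phase unless the sentence names something else, and every barrier as measured from the separated molecules. The calculation finds a barrier above the separated molecules, in electronic energy at B3LYP-D3(BJ)/def2-SVP in the gas phase that comes to 15.0 kcal/mol. For the step as a whole, the result is a reaction energy of -44.2 kcal/mol between the separate, relaxed molecules of the two sides, in electronic energy at B3LYP-D3(BJ)/def2-SVP in the gas phase.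

What happens when the dispersion term is taken away? That single point yields a barrier above the separated molecules, in electronic energy at B3LYP/def2-SVP//B3LYP-D3(BJ)/def2-SVP in the gas phase that comes to 18.6 kcal/mol. The whole step then comes to a reaction energy of -44.5 kcal/mol between the separate, relaxed molecules of the two sides, in electronic energy at B3LYP/def2-SVP//B3LYP-D3(BJ)/def2-SVP in the gas phase. At B3LYP-D3(BJ)/def2-SVP, in electronic energy, the D3(BJ) dispersion term lowers the barrier, counted from the separated molecules, by 3.6 kcal/mol.

Two levels remain, and each has a functional and a basis set of its own. What does the next one give? Its single point yields a barrier above the separated molecules, in electronic energy at M06-2X/6-311+G(d,p)//B3LYP-D3(BJ)/def2-SVP in the gas phase that comes to 29.0 kcal/mol. Across the whole step there is a reaction energy of -51.5 kcal/mol between the separate, relaxed molecules of the two sides, in electronic energy at M06-2X/6-311+G(d,p)//B3LYP-D3(BJ)/def2-SVP in the gas phase. From B3LYP-D3(BJ)/def2-SVP to M06-2X/6-311+G(d,p)//B3LYP-D3(BJ)/def2-SVP the barrier, counted from the separated molecules, rises by 14.0 kcal/mol; both barriers are in electronic energy in the gas phase.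

What number comes from the remaining level? On the same structures, the computed result is a barrier above the separated molecules, in electronic energy at ωB97X-D/def2-TZVP//B3LYP-D3(BJ)/def2-SVP in the gas phase that comes to 27.0 kcal/mol. The two sides of the step are separated by a reaction energy of -47.6 kcal/mol between the separate, relaxed molecules of the two sides, in electronic energy at ωB97X-D/def2-TZVP//B3LYP-D3(BJ)/def2-SVP in the gas phase. From B3LYP-D3(BJ)/def2-SVP to ωB97X-D/def2-TZVP//B3LYP-D3(BJ)/def2-SVP the barrier, counted from the separated molecules, rises by 12.0 kcal/mol; both barriers are in electronic energy in the gas phase.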